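A: Start with what the forecaster had in view. It saw the reactant `C=C(C/C=C(\N)O)N=O`, the product `C=C1CC1C(N)(O)N=O`, the list of bonds that change, and the method and medium that were asked for. It saw no energy, no distance, no bond order.

B: Then read me the drawn change, with labels.

A: Here it is: `C=[C:4](C/[CH:9]=[C:1](\N)O)[N:6]=O>>C=[C:4]1C[CH:9]1[C:1](N)(O)[N:6]=O`. In the reactant the nitroso nitrogen N6 sits on C4, which also carries the terminal methylene group. A methylene link joins C4 to C9. C9 is double-bonded to C1, and C1 bears the amino and hydroxyl groups. In the product N6 stands on C1.

B: So which bonds have to move?

A: C4-C9 forms. C1-N6 forms. C4-N6 breaks. C1-C9 drops to a single bond. The product has a ring of three carbons, made of C4, the methylene link and C9, and the outer methylene group stays on C4.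

B: How did the forecaster get from that to a barrier?

A: The forecaster reasoned that the small ring with its outer double bond would be costly. It thought that C1 would give up its conjugation with the amino and hydroxyl groups. It also thought that the nitroso group would give up its conjugation with the vinyl unit at C4. The forecaster pictured an awkward placing of the migrating nitrogen over the double bond, and it judged that the bonds made would compensate poorly for the bonds lost. From all this it expected a large barrier.

B: And the look of the saddle point?

A: The forecaster argued that a product lying above the reactant should pull the transition state toward itself, so it expected a late one. It expected the new bond from C1 to N6 to be stretched, and it expected the new bond from C4 to C9 to be longer still. The forecaster reasoned that bonds between two carbons should form at longer distance than bonds between carbon and nitrogen.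

B: Good. Now the geometry. What ring do the reacting atoms make at the saddle point?

A: A ring of four atoms: C4, C9, C1 and N6. For the carbon-carbon contact the optimised structure has a C4-C9 distance of 1.78 Å at the transition state, on the way to a C4-C9 distance of 1.47 Å at the product end of the path. On this distance, the blind forecast of 2.15 Å for C4-C9 at the transition state came out 0.37 Å too long.

B: And the nitrogen's new attachment?

A: The saddle point shows a C1-N6 distance of 1.86 Å. The forecast of 2.00 Å for C1-N6 came out 0.14 Å too long, which counts as a hit.

B: What about the bond that the nitrogen leaves?

A: It starts from a C4-N6 distance of 1.43 Å at the reactant end of the path, and C4-N6 at the transition state, 1.91 Å, is longer than C1-N6, 1.86 Å.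

B: Lengths alone do not tell me how far each bond has come. What do the bond orders say?

A: A word on definitions: the bond orders are of Wiberg's kind, in the IAO basis and the charges are IAO charges, at B3LYP-D3(BJ)/def2-SVP. By that measure C4-C9 stands at 51% of its change in bond order at the transition state, C1-N6 stands at 61% of its change in bond order and C4-N6 stands at 53% of its change in bond order.

B: And averaged over the three?

A: In the calculation the three forming and breaking bonds have made 55% of their change in bond order on average, with a synchronicity of 0.95 at the transition state. As for the course of the path, along the path the bonds change in one stage.

B: Where on the path does that put the saddle point?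

A: The blind forecast that the transition state would be late does not hold: the saddle point is central.

B: Does C9 change in charge on the way?

A: The computed values are a charge of -0.34 e on C9 at the reactant end of the path and a charge of -0.13 e on C9 at the transition state.

B: Now the energies. By which convention?

A: The convention is this: unless something else is named, an energy here is an electronic energy at ωB97M-V/def2-TZVP on geometries from B3LYP-D3(BJ)/def2-SVP in the gas phase, and a barrier is counted from the minimum at the reactant end of the path. Between the two ends the calculation finds a reaction energy of 23.2 kcal/mol in electronic energy between the minima at the two ends of the path at ωB97M-V/def2-TZVP//B3LYP-D3(BJ)/def2-SVP in the gas phase.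

B: And the height of the climb?

A: Two other functionals come out at a 66.7 kcal/mol barrier in electronic energy above the minimum at the reactant end of the path at B3LYP-D3(BJ)/def2-SVP in the gas phase and a 70.3 kcal/mol barrier in electronic energy above the minimum at the reactant end of the path at M06-2X/def2-TZVP//B3LYP-D3(BJ)/def2-SVP in the gas phase. The reference method yields a 70.9 kcal/mol barrier in electronic energy above the minimum at the reactant end of the path at ωB97M-V/def2-TZVP//B3LYP-D3(BJ)/def2-SVP in the gas phase.

B: Set against the forecast?

A: The blind forecast of 40.0 kcal/mol for the barrier in electronic energy above the minimum at the reactant end of the path at ωB97M-V/def2-TZVP//B3LYP-D3(BJ)/def2-SVP in the gas phase came out 30.9 kcal/mol too low.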